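The question is what happens in the step `C[CH:4]=[N+:3]=[N-:9].C[C:1]#[C:2]C1CCCC1>>C[C@@H:4]1[N:3]=[N:9][C:2](C2CCCC2)=[C:1]1C`: which bonds change, how far they have come at the transition state, and how high the barrier is.

C4 carries a methyl group and a hydrogen, and it is joined by a double bond to N3, which is joined in turn to the terminal N9. The triple bond C1-C2 carries a methyl group on C1 and a cyclopentyl group on C2. Partner A is `C[CH:4]=[N+:3]=[N-:9]`, which bears N3, C4 and N9, and partner B is `C[C:1]#[C:2]C1CCCC1`, which bears C1 and C2. The step drawn here, read from left to right, is a 1,3-dipolar cycloaddition of a diazo compound to an alkyne.

Two bonds form: C4-C1 and N9-C2. The product ring has five members. C4-N3 drops to a single bond, and C1-C2 goes from triple to double.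

The forecaster reasoned that C4 should be the nucleophilic end of partner A. It reasoned that the filled orbital of partner A at C4 should reach toward C1, so C4-C1 should run ahead of N9-C2 at the transition state. The forecaster expected C4-C1 to be the shorter contact, and it expected N9-C2 to stay remote. The forecaster reasoned that the two alkyl groups on partner B should lift the barrier above the parent case, while the methyl group on C4 should slightly help partner A as a donor.

What does the saddle point look like? The optimised structure has C4-C1 at 2.28 Å and N9-C2 at 2.33 Å at the transition state. The forecast of 2.20 Å for C4-C1 proved 0.08 Å too short, which counts as a hit. The forecast of 2.55 Å for N9-C2 proved 0.22 Å too long. The finished ring has a C4-C1 distance of 1.50 Å at the product end of the path and an N9-C2 distance of 1.44 Å.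

How far have the bonds come? Charges are IAO charges and bond orders are Wiberg bond orders in the IAO basis, at B3LYP-D3(BJ)/def2-SVP. The bond order of C4-C1 at the transition state, 0.29, and that of N9-C2, 0.24, are about the same. C4-C1 has made 29% of its change in bond order at the transition state, and N9-C2 has made 23% of its change in bond order. The blind forecast that C4-C1 would be further along than N9-C2 at the transition state has the numbers leaning in its favour: they put C4-C1 ahead, though not by enough on every measure for a firm call. The bonds present from the start show C4-N3 with a bond order of 1.31 at the transition state, C1-C2 with a bond order of 2.50 and N3-N9 with a bond order of 2.27. The two forming bonds have made 26% of their change in bond order on average, and the transition state is early. In the calculation, along the path the bonds change in one stage.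

And the charge on each partner? Partner A has given up 0.08 e of charge at the transition state, and partner B has taken up 0.08 e of charge at the transition state.

How high is the climb to this point? Here the level is ωB97M-V/def2-TZVP//B3LYP-D3(BJ)/def2-SVP in the gas phase, energies are told in enthalpy and a barrier is measured from the separated molecules, save where something else is named. The calculation gives a barrier of 17.8 kcal/mol at ωB97M-V/def2-TZVP//B3LYP-D3(BJ)/def2-SVP in the gas phase, in enthalpy, above the separated molecules. The blind forecast of 17.0 kcal/mol for the barrier in enthalpy above the separated molecules at ωB97M-V/def2-TZVP//B3LYP-D3(BJ)/def2-SVP in the gas phase proved 0.8 kcal/mol too low, which counts as a hit.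

Where does the step end? The path closes with a -55.7 kcal/mol reaction energy at ωB97M-V/def2-TZVP//B3LYP-D3(BJ)/def2-SVP in the gas phase, in enthalpy, between the separate, relaxed molecules of the two sides.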